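`[CH:7]#[N+:4][NH-:9].CC(=O)O[CH:5]=[CH2:8]`

Which bonds change when these two small molecules meet, and how high is the barrier to that change?

Let us start with the groups on the reacting atoms. One partner is a chain of three atoms: C7 carries one hydrogen and a triple bond to N4, N4 bears a formal positive charge, and N9 carries one hydrogen and a formal negative charge. The other partner has a carbon-carbon double bond between C5 and C8. C5 carries one hydrogen and the oxygen of an ester group; C8 is a methylene end with nothing else on it. Written out, the reaction is `[CH:7]#[N+:4][NH-:9].CC(=O)O[CH:5]=[CH2:8]>>CC(=O)O[C@@H:5]1[CH:7]=[N:4][NH:9][CH2:8]1`.

Now read across the arrow. The chain has two ends, C7 and N9, and the double bond has two ends, C5 and C8, and the drawing says which meets which: C7 joins C5, the carbon with the ester oxygen, and N9 joins the methylene end C8. C7-C5 and N9-C8 are the two new bonds. C7-N4 drops to a double bond, and C5-C8 drops to a single bond. N4-N9 is drawn as a single bond on both sides of the arrow. No hydrogen moves: C7 and N9 each keep theirs, and C8 keeps its two. The formal charges on N4 and N9 are gone from the drawn product. There, C5, C7, N4, N9 and C8 make up a ring of five atoms, and C5 is a stereocentre that still carries its ester group. At the saddle point the reacting atoms form a ring of five atoms. How high is that saddle point?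

No structure was relaxed in a solvent: each number there rests on single points at the gas-phase geometries and is set against the gas phase; energies are electronic, at B3LYP-D3(BJ)/def2-SVP, the barrier counted from the complex of the two partners; 0.5 kcal/mol or less counts as about the same. The calculation gives the joining of C7 to C5 and of N9 to C8 a barrier of 11.9 kcal/mol in the gas phase. For acetonitrile, the conductor-like model raises the barrier by 1.0 kcal/mol; SMD raises it by 0.7 kcal/mol. For toluene, the conductor-like model raises the barrier by 0.6 kcal/mol; SMD raises it by 0.2 kcal/mol: the second counts as about the same as in the gas phase. In the conductor-like model the barrier comes out about the same in acetonitrile and in toluene: 0.4 kcal/mol apart. Charges are IAO charges. The labelled atoms are C7, N4 and N9 of the three-atom chain and C5 and C8 of the double bond, where C7-C5 and N9-C8 are the new bonds, C7-N4 drops to a double bond and C5-C8 drops to a single bond. At the transition state the labelled atoms bear 0.27 e less charge, signs aside, than at the reactant end of the path. Of every 100 steps computed alike whose labelled atoms bear over 0.10 e less charge, signs aside, at the transition state, acetonitrile in the conductor-like model lowers the barrier in 31, leaves it about the same in 38 and raises it in 31: this step is one of the 31 with the higher barrier; in SMD acetonitrile raises this step's barrier.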